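`FC(F)[C:9]#[N+:6][S-:4].CC[C:8]#[C:7]C(=O)OC`

Two bonds have to be made: C9-C8 forms and S4-C7 forms, and nothing breaks outright. C9-N6 and C8-C7 stay in place as bonds, each drawn triple in the reactants and each a ring bond in the product, with its bond order going down. The whole change in one line: `FC(F)[C:9]#[N+:6][S-:4].CC[C:8]#[C:7]C(=O)OC>>CC[c:8]1[c:9](C(F)F)[n:6][s:4][c:7]1C(=O)OC`.

One reactant is `FC(F)[C:9]#[N+:6][S-:4]`, a chain of three heavy atoms with a difluoromethyl group on the carbon end. Reading along the chain: C9 carries that group and is triple-bonded to N6; N6 has the formal positive charge; S4 is the other end and has the formal negative charge. The difluoromethyl carbon has two fluorines and one hydrogen.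

The other reactant is `CC[C:8]#[C:7]C(=O)OC`, a methyl ester with a carbon-carbon triple bond. C7 and C8 are its two triple-bonded carbons. C7 carries the methyl ester group, attached through the carbonyl carbon. C8 carries the ethyl group, attached through its methylene end. No other groups sit on the reacting atoms.

The product is `CC[c:8]1[c:9](C(F)F)[n:6][s:4][c:7]1C(=O)OC`, an isothiazole. Its ring has five atoms. Going round it: S4, N6, C9, C8, C7, and back to S4. S4 and N6 are neighbours in the reactant and stay neighbours in the ring. Nothing leaves: every atom of both reactants is in this one molecule.

Now the groups. The difluoromethyl group stays on C9, next to N6. The ethyl group stays on C8, in the middle of the three ring carbons. The ester group stays on C7, next to S4. So all three ring carbons carry a group, and N6 and S4 carry none.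

As drawn, this reaction is a 1,3-dipolar cycloaddition of a nitrile sulfide to an alkyne; a card of that class is counted over 39 such reactions that we have computed ourselves, each with a path that joins its two ends; all of them pair a nitrile sulfide with an internal alkyne, and vary in the group on the nitrile sulfide's carbon and in the group on the beta carbon of the alkynoate. Energies are electronic energies at ωB97M-V/def2-TZVP//B3LYP-D3(BJ)/def2-SVP in the gas phase; a barrier counts from the separated molecules. From 2.6 kcal/mol to 9.3 kcal/mol run the middle eight tenths of the card's barriers; the median of all is 5.6 kcal/mol. As an estimate for a member left out, the median of the others has a mean absolute error of 2.5 kcal/mol; for 44% of the members it lies within two kcal/mol. Made without this reaction, the estimate is 5.5 kcal/mol. Its calculated barrier is 7.3 kcal/mol. That lies inside the span of the card's middle eight tenths. The estimate missed by 1.8 kcal/mol, too low; that is smaller than the card's mean error of 2.5 kcal/mol. At the saddle point, for C9-C8 the card's middle eight tenths run from 2.30 Å to 2.51 Å, the card's estimate is 2.41 Å, the calculated length 2.49 Å; for S4-C7 the card's middle eight tenths run from 2.61 Å to 2.88 Å, the card's estimate is 2.70 Å, the calculated length 2.71 Å. By how far its bonds have changed, this is an early transition state.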